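What sits on the reacting atoms in `N#CC[C:9]#[N+:5][S-:4].C/[N:7]=[CH:6]/CC(F)(F)F>>C[N:7]1[C:9](CC#N)=[N:5][S:4][C@H:6]1CC(F)(F)F`?

In `N#CC[C:9]#[N+:5][S-:4]`, C9 carries a cyanomethyl group and is drawn triply bonded to N5. N5 bears a formal positive charge, and S4, the terminal atom, bears a formal negative charge. In `C/[N:7]=[CH:6]/CC(F)(F)F`, N7 carries a methyl group and is drawn doubly bonded to C6, and C6 carries one hydrogen and a trifluoroethyl group.

As drawn, from left to right, this step is a 1,3-dipolar cycloaddition of a nitrile sulfide to an imine.

Which bonds are new on the product side? In `C[N:7]1[C:9](CC#N)=[N:5][S:4][C@H:6]1CC(F)(F)F`, C9-N7 and S4-C6 are the two new bonds, and no bond breaks as drawn. C9-N5 is drawn triple on the left and double on the right, and N7-C6 drops to a single bond.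

What do the new bonds make of the two molecules? They make one molecule with a five-membered ring of S4, N5, C9, N7 and C6. The formal charges on N5 and S4 are gone from the drawing.

What stands at the reacting atoms in the product? N7 is bonded to three carbons: C9, C6 and the methyl carbon. C6 has four different neighbours, namely S4, N7, a hydrogen and the trifluoroethyl group, and it is drawn as a stereocentre with one configuration.

The comparison is of electronic energies in the gas phase; a reaction energy is the difference between the separate, relaxed molecules of the two sides; the two levels differ in how the energy is computed, not in the structures: the geometries are those of B3LYP-D3(BJ)/def2-SVP.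

At B3LYP-D3(BJ)/def2-SVP this step's reaction energy is -48.0 kcal/mol; at B3LYP-D3(BJ)/def2-TZVP it is -43.3 kcal/mol; the shift is +4.7 kcal/mol.

For this class (69 counted steps), the shift has its median at +5.1 kcal/mol; +3.6 kcal/mol to +6.6 kcal/mol holds eight of ten; this step, one of those counted, lies inside that span.

Given a further step of the class, the reaction energy at B3LYP-D3(BJ)/def2-TZVP is estimated as the one at B3LYP-D3(BJ)/def2-SVP plus 5.1 kcal/mol, allowing 1.5 kcal/mol (how far that span reaches from its median); the margin tells how well the one level can stand in for the other in this class, not how accurate either is.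

This step by the rule: -48.0 kcal/mol plus 5.1 kcal/mol comes to -42.9 kcal/mol, against -43.3 kcal/mol at B3LYP-D3(BJ)/def2-TZVP; the two values lie 0.4 kcal/mol apart, inside the margin. With the geometries unchanged, a better level, ωB97M-V/def2-TZVP, gives this step a reaction energy of -53.5 kcal/mol.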